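The question is in how many ways `[O:6]=[CH:4]C1CCC1` can add across `CO[c:9]1[cH:7][cH:2]o[cH:5]1`, and how high the barrier of each way is.

The furan ring carries a methoxy group on C9. C5 is bonded to C9 and to the ring oxygen, while C2 is bonded to C7 and to the ring oxygen, and C7 stands between C2 and C9. The methoxy-bearing carbon is thus a direct neighbour of C5 and stands one atom away from C2. In the aldehyde, C4 is joined to O6 by a double bond, and C4 also bears the cyclobutyl group.

The fork lies in which end of the aldehyde meets which end of the furan. The meta orientation is drawn as `CO[c:9]1[cH:7][cH:2]o[cH:5]1.C1CC([CH:4]=[O:6])C1>>CO[C:9]1=[CH:7][C@H:2]2O[C@@H:5]1[C@@H:4](C1CCC1)[O:6]2`. Here C5-C4 and C2-O6 form. The para orientation is drawn as `CO[c:9]1[cH:7][cH:2]o[cH:5]1.C1CC([CH:4]=[O:6])C1>>CO[C:9]1=[CH:7][C@@H:2]2O[C@H:5]1[O:6][C@@H:4]2C1CCC1`. Here C2-C4 and C5-O6 form. Two bonds form in each orientation, C4-O6 drops to a single bond, and the ring bond between C7 and C9 gains double-bond character. Each orientation comes in an endo and an exo form, named by the cyclobutyl group, and at each transition state the reacting atoms form a ring of six atoms. The four products are `COC1=C[C@@H]2O[C@H](C3CCC3)[C@H]1O2` for endo meta, `COC1=C[C@H]2O[C@@H]1[C@H](C1CCC1)O2` for exo meta, `COC1=C[C@@H]2O[C@H]1O[C@@H]2C1CCC1` for endo para and `COC1=C[C@@H]2O[C@H]1O[C@H]2C1CCC1` for exo para.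

The forecaster reasoned that the methoxy group would feed electron density into the ring. It reasoned that C5 should become a far better nucleophile than C2. It thought that C4 would be the electrophilic end of the aldehyde and O6 the nucleophilic end. The forecaster expected that the pairing of C5 with C4 would be the best match. The para paths should suffer from mismatched polarity. The forecaster expected that the meta paths would have lower barriers than the para paths. It argued that a saturated ring offers nothing to stabilize an endo arrangement. It expected that the exo path would have the lower barrier within each orientation.

The level is ωB97M-V/def2-TZVP//B3LYP-D3(BJ)/def2-SVP in the gas phase, the energies are given in electronic energy and a barrier is counted from the separated molecules, unless something else is named. On the four barriers: the blind forecast that the barriers would rise in the order the exo meta path, the endo meta path, the exo para path and the endo para path holds as far as the calculation tells them apart: in rising order of the barrier in electronic energy above the separated molecules at ωB97M-V/def2-TZVP//B3LYP-D3(BJ)/def2-SVP in the gas phase: the endo meta path, 18.8 kcal/mol, and the exo meta path, 19.2 kcal/mol, about the same; the endo para path, 24.4 kcal/mol, and the exo para path, 24.7 kcal/mol, about the same.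

Setting the two orientations beside each other in the endo form, the barrier in electronic energy above the separated molecules at ωB97M-V/def2-TZVP//B3LYP-D3(BJ)/def2-SVP in the gas phase of the endo para path lies 5.6 kcal/mol above that of the endo meta path. The exo para path enters the comparison as well: the barrier in electronic energy above the separated molecules at ωB97M-V/def2-TZVP//B3LYP-D3(BJ)/def2-SVP in the gas phase of the exo para path lies 5.9 kcal/mol above that of the endo meta path. Within the meta orientation, the barrier in electronic energy above the separated molecules at ωB97M-V/def2-TZVP//B3LYP-D3(BJ)/def2-SVP in the gas phase of the exo meta path and that of the endo meta path lie 0.4 kcal/mol apart, which counts as about the same. The endo meta path and the exo meta path lie too close to name a winner.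

What do the four transition states look like? By bond order is meant the Wiberg bond order in the IAO basis, by charge the IAO charge, at B3LYP-D3(BJ)/def2-SVP. The transition state is central in all four paths. Now the two new bonds of each path. At the transition state of the endo meta path, C5-C4 is further along than C2-O6. Of the two, C5-C4 has covered 64% of the way to its product bond order at the transition state of the endo meta path, and C2-O6 has covered 38% of the way to its product bond order. For the exo partner, C5-C4 has covered 65% of the way to its product bond order at the transition state of the exo meta path, and C2-O6 has covered 37% of the way to its product bond order. At the transition state of the endo para path, C5-O6 is less advanced than C2-C4. In figures, C2-C4 has covered 64% of the way to its product bond order at the transition state of the endo para path, and C5-O6 has covered 40% of the way to its product bond order. Its exo partner shows the same two bonds: C2-C4 has covered 63% of the way to its product bond order at the transition state of the exo para path, and C5-O6 has covered 40% of the way to its product bond order.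

The charges at the two ring ends come next, and the calculation has C5 with a charge of 0.01 e at the transition state of the endo meta path and C2 with a charge of 0.18 e. The para counterpart shows C2 with a charge of 0.04 e at the transition state of the endo para path and C5 with a charge of 0.13 e.

Turning to the products, in rising order of the reaction energy in electronic energy between the separate, relaxed molecules of the two sides at ωB97M-V/def2-TZVP//B3LYP-D3(BJ)/def2-SVP in the gas phase: the endo meta path, -5.1 kcal/mol, and the exo meta path, -5.0 kcal/mol, and the exo para path, -4.4 kcal/mol, and the endo para path, -4.3 kcal/mol, about the same.

For comparison, the calculation also has a barrier of 17.2 kcal/mol in electronic energy above the separated molecules at B3LYP-D3(BJ)/def2-SVP in the gas phase on the endo meta path. Its para counterpart comes to a barrier of 22.8 kcal/mol in electronic energy above the separated molecules at B3LYP-D3(BJ)/def2-SVP in the gas phase on the endo para path.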